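In `COC(=O)C[N+:1](=[CH2:4])[O-:8]` three atoms in a row do the reacting: the methylene end C4, the nitrogen N1 and the oxygen O8. N1 carries a formal positive charge and O8 a formal negative one. N1 also bears a methylene group that leads on to the methyl ester, and this group stands outside the reacting atoms. In `c1cncc([C:2]#[CH:9])c1` the reacting atoms are the two alkyne carbons: C2 carries the pyridine ring, and C9 carries only a hydrogen.

The two ends of the first molecule can meet the two ends of the triple bond in two ways. On the substituted carbon at oxygen path, drawn as `COC(=O)C[N+:1](=[CH2:4])[O-:8].c1cncc([C:2]#[CH:9])c1>>COC(=O)C[N:1]1[CH2:4][CH:9]=[C:2](c2cccnc2)[O:8]1`, C4-C9 forms and O8-C2 forms. On the substituted carbon at carbon path, drawn as `COC(=O)C[N+:1](=[CH2:4])[O-:8].c1cncc([C:2]#[CH:9])c1>>COC(=O)C[N:1]1[CH2:4][C:2](c2cccnc2)=[CH:9][O:8]1`, C4-C2 forms and O8-C9 forms. Each way closes a five-membered ring, C4-N1 drops to a single bond, and C2-C9 drops to a double bond. The products differ in the place of the pyridine ring: on C2 next to O8 in `COC(=O)C[N:1]1[CH2:4][CH:9]=[C:2](c2cccnc2)[O:8]1`, on C2 next to C4 in `COC(=O)CN1CC(c2cccnc2)=CO1`.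

What does each saddle point look like, how high is each barrier, and what sets the two saddle points apart?

At the transition state of each path the reacting atoms form a ring of five atoms. Here bond orders are Wiberg bond orders in the IAO basis, at B3LYP-D3(BJ)/def2-SVP. How far have the new bonds come on the path that joins O8 to C2? C4-C9 stands at 34% of its change in bond order at the transition state of the substituted carbon at oxygen path, and O8-C2 stands at 23% of its change in bond order.

The same question goes to the path that joins C4 to C2. C4-C2 stands at 30% of its change in bond order at the transition state of the substituted carbon at carbon path, and O8-C9 stands at 31% of its change in bond order.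

Now the heights of the two saddle points. Unless something else is named, barriers are counted from the separated molecules and given in electronic energy, in the gas phase, at ωB97M-V/def2-TZVP//B3LYP-D3(BJ)/def2-SVP. Both paths start from the same pair of molecules, and the calculation places them on one scale: from the substituted carbon at oxygen path to the substituted carbon at carbon path the barrier in electronic energy above the separated molecules at ωB97M-V/def2-TZVP//B3LYP-D3(BJ)/def2-SVP in the gas phase goes up by 1.1 kcal/mol, from 9.5 kcal/mol to 10.6 kcal/mol. On these two barriers, the substituted carbon at oxygen path is favoured over the substituted carbon at carbon path, of the paths computed.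

And what of the two products, which differ only in the place of the pyridine ring? The reaction energy in electronic energy between the separate, relaxed molecules of the two sides at ωB97M-V/def2-TZVP//B3LYP-D3(BJ)/def2-SVP in the gas phase on the substituted carbon at carbon path, -53.7 kcal/mol, is higher than that on the substituted carbon at oxygen path, -55.8 kcal/mol.

Where on the way from molecules to ring do the two saddle points stand? In the calculation, the transition state is early in both paths. Set side by side, the mean share of their change in bond order that the two forming bonds have made at the transition state of the substituted carbon at oxygen path, 29%, and that at the transition state of the substituted carbon at carbon path, 31%, are about the same.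

How evenly do the two forming bonds share the change on each path? The synchronicity is the measure for this question, and the synchronicity at the transition state of the substituted carbon at carbon path, 0.99, is larger than that at the transition state of the substituted carbon at oxygen path, 0.81. Looking at the two bonds of the path that joins C4 to C2, at the transition state of the substituted carbon at carbon path, O8-C9 and C4-C2 are about equally far along.

Last comes a second pair of barriers for the same two saddle points: the barrier in electronic energy above the separated molecules at B3LYP-D3(BJ)/def2-SVP in the gas phase on the substituted carbon at carbon path, 4.5 kcal/mol, is higher than that on the substituted carbon at oxygen path, 3.1 kcal/mol.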